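In `C#C[C:8](=[CH2:7])[CH3:3]` the carbon C8 carries three things: an ethynyl group, the methylene end C7 by a double bond, and the methyl carbon C3, which holds the hydrogen H3. The partner `[CH2:1]=[CH2:4]` is plain ethene, C1 and C4, with only hydrogens on both carbons.

Which bonds must change to reach `C#C[C:8](=[CH2:3])[CH2:7][CH2:4][CH3:1]`? C7-C4 forms and joins the two molecules. C3-H3 breaks and C1-H3 forms, so the hydrogen passes from the methyl group to the other carbon of ethene. C8-C3 rises to a double bond, C7-C8 drops to a single bond, and C4-C1 drops to a single bond. The ethynyl group stays on C8 and takes no part as drawn.

What shape does the saddle point have? The reacting atoms C1, H3, C3, C8, C7 and C4 form a ring of six atoms there.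

How high is the barrier, and by which convention is it counted? For everything that comes next, the level is B3LYP-D3(BJ)/def2-SVP in the gas phase and the energies are given in electronic energy, unless something else is named; a barrier is counted from the separated molecules. On its own geometries this level yields a barrier in electronic energy above the separated molecules at B3LYP-D3(BJ)/def2-SVP in the gas phase that comes to 25.0 kcal/mol.

What does the dispersion term contribute to this number? With the term left out, the single points on the same structures give a barrier in electronic energy above the separated molecules at B3LYP/def2-SVP//B3LYP-D3(BJ)/def2-SVP in the gas phase that comes to 30.5 kcal/mol. Put as a difference, at B3LYP-D3(BJ)/def2-SVP, in electronic energy, the D3(BJ) dispersion term lowers the barrier, counted from the separated molecules, by 5.5 kcal/mol.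

What comes out of a second level with another basis set, the structures being kept as they were optimised? The result is a barrier in electronic energy above the separated molecules at M06-2X/def2-TZVP//B3LYP-D3(BJ)/def2-SVP in the gas phase that comes to 31.3 kcal/mol. As a shift, set against B3LYP-D3(BJ)/def2-SVP, M06-2X/def2-TZVP//B3LYP-D3(BJ)/def2-SVP raises the barrier, counted from the separated molecules, by 6.3 kcal/mol, both in electronic energy in the gas phase.

And what of the remaining level? Here the computed value is a barrier in electronic energy above the separated molecules at ωB97M-V/def2-TZVP//B3LYP-D3(BJ)/def2-SVP in the gas phase that comes to 33.0 kcal/mol. For this pair of levels, set against B3LYP-D3(BJ)/def2-SVP, ωB97M-V/def2-TZVP//B3LYP-D3(BJ)/def2-SVP raises the barrier, counted from the separated molecules, by 8.0 kcal/mol, both in electronic energy in the gas phase.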